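Every bond stays in place on both sides of the step: the same atoms hold the same partners, and the start and the end share one drawing. Each shows a rotation around the bond from carbon to nitrogen in an N-aryl amide. We take these molecules one at a time and look at what hangs on each end of the axis. The origin of both energies and geometries is OrbMol v2, a neural network potential.

We begin with `COc1cc[c:2](cc1)[C:3]([NH:1][c:4]1c(ccc2c1OCCC2=O)C)=[O:5]`, compound P, whose moving part is C3-N1. C3 carries O5 as a carbonyl oxygen and bonds to C2, a carbon of a benzene ring with a methoxy group opposite C2. N1 carries H1 and C4. C4 belongs to another benzene ring, flanked by a ring carbon with a methyl group and a ring carbon with an oxygen; that benzene ring is fused to a further ring holding the oxygen and a ketone. Before the turn C4 of compound P stands on the side of O5, and after the turn H1 does. Before the turn C3-N1 of compound P is 1.37 Å, at the saddle point 1.46 Å, after the turn 1.38 Å. The group joined through C2-C3 of compound P turns as well, and N1-C4 of compound P turns as well on the way.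

Next comes `[O:10]=[C:11]([C:12]([NH:8][c:7]1scc(C)n1)=[O:13])c1c2ccccc2[nH]c1`, compound Q, with C12-N8 as its moving part. C12 carries O13 and bonds to C11, a neighbouring carbonyl carbon with O10, and C11 bears an indole ring. N8 carries H8 and C7, and C7 sits in a thiazole ring between the sulfur and the ring nitrogen, with a methyl group elsewhere on that ring. C7 and H8 of compound Q trade places: C7 is on the side of O13 before the turn, H8 after the turn. C12-N8 of compound Q reads 1.44 Å at the saddle, against 1.35 Å before the turn and 1.37 Å after the turn. Before the turn H8···O10 of compound Q is 2.1 Å, at the saddle point 3.2 Å, after the turn 3.8 Å. The group joined through C12-C11 of compound Q turns as well.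

Our last drawing is `[C:14]([NH:17][c:15]1ccccc1)(C1[O:16]c2cc(O)ccc2OC=1)=[O:19]`, compound R, turning about C14-N17. C14 carries O19 and bonds to an alkene carbon that also bonds to O16; this carbon lies in a ring holding O16 and another oxygen, fused to a benzene ring with a hydroxyl group. N17 carries H17 and C15, and C15 belongs to an unsubstituted phenyl ring. The side of O19 of compound R is held by C15 before the turn and by H17 after the turn. At the transition state C14-N17 of compound R comes to 1.44 Å; it is 1.36 Å before the turn and 1.37 Å after the turn. H17···O16 of compound R reads 3.3 Å in the transition structure, against 2.1 Å before the turn and 3.8 Å after the turn. N17-C15 of compound R turns as well on the way.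

How do the barriers of these molecules rank? Gas-phase electronic energy is meant, counted from the starting form. We write a 12.5 kcal/mol barrier for compound P and a saddle point 25.1 kcal/mol above the start for compound Q. The board also carries a saddle point 18.9 kcal/mol above the start for compound R. Each barrier comes from one starting conformer only. The end minus the start of compound P comes to 0.3 kcal/mol, and the two count as level. The potential was trained to match ωB97M-V/def2-TZVPD. Counted from the start, the final form of compound Q is 10.7 kcal/mol higher. Each molecule has one computed saddle point here, and more may exist. Counted from the start, the final form of compound R is 4.6 kcal/mol higher. From the lowest barrier to the highest the order is compound P, compound R, compound Q. We look again at the carbonyl carbons: a methoxy-bearing ring sits on compound P, another carbonyl on compound Q, an alkene carbon on compound R. These are different molecules, so a gap in barrier need not come from the axis alone.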